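I start with what the forecaster had. It could see the structures, the bonds that change, the level and the medium. It could see no number of the calculation. I take up the same position and begin with the drawing. The step as drawn is `C[C:5][O:2]C.Fc1cc(F)cc([SiH3:7])c1>>C[C@@H:5]([O:2]C)[SiH2:7]c1cc(F)cc(F)c1`. The step drawn here, read from left to right, is an insertion of a singlet carbene into the Si-H bond of a hydrosilane. Partner A is `C[C:5][O:2]C`, which bears O2 and C5, and partner B is `Fc1cc(F)cc([SiH3:7])c1`, which bears H7 and Si7.

I read the structures before anything else. C5 carries a methyl group and the methoxy oxygen O2, and nothing more. Si7 carries the difluorophenyl ring, H7 and two further hydrogens. Two bonds form, C5-Si7 and C5-H7. One breaks, Si7-H7. In the product, C5 bears the methyl group, O2, Si7 and the former H7.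

Now the forecast, step by step. The forecaster reasoned that a lone pair on O2 would feed the empty orbital on C5. The forecaster expected this stabilisation to raise the barrier. The forecaster judged that the barrier would be low but clearly above zero. The forecaster expected H7 to slide toward C5 with Si7 following behind. The forecaster thought the carbon-silicon distance would still lie beyond a bonded value at the saddle point. The forecaster expected the new carbon-hydrogen bond to be still short of its final length there. The forecaster reasoned that the insertion would release much energy, so the transition state should come early.

I turn to the calculation now, and I fix the terms first: unless something else is named, an energy here is an electronic energy at ωB97M-V/def2-TZVP on geometries from B3LYP-D3(BJ)/def2-SVP in the gas phase, and a barrier is counted from the separated molecules. My first question is how high the climb is. The calculation first offers a barrier in electronic energy above the complex of the two partners at ωB97M-V/def2-TZVP//B3LYP-D3(BJ)/def2-SVP in the gas phase that comes to 3.2 kcal/mol. The second figure is a barrier in electronic energy above the separated molecules at ωB97M-V/def2-TZVP//B3LYP-D3(BJ)/def2-SVP in the gas phase that comes to -2.9 kcal/mol. The blind forecast of 9.0 kcal/mol for the barrier in electronic energy above the separated molecules at ωB97M-V/def2-TZVP//B3LYP-D3(BJ)/def2-SVP in the gas phase lies 11.9 kcal/mol over the calculated value. The separated molecules first bind to a complex that lies 6.1 kcal/mol below them; the saddle point lies above that complex and below the separated molecules: hence the minus sign.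

Next I look at the whole step, with a -64.4 kcal/mol reaction energy in electronic energy between the separate, relaxed molecules of the two sides at ωB97M-V/def2-TZVP//B3LYP-D3(BJ)/def2-SVP in the gas phase.

Now the partners. Which pair of orbitals lies closer? The gap from the HOMO of partner A to the LUMO of partner B at B3LYP-D3(BJ)/def2-SVP, 4.2 eV, is smaller than the gap from the HOMO of partner B to the LUMO of partner A at B3LYP-D3(BJ)/def2-SVP, 6.4 eV. And who pays at the saddle point? The electronic distortion energy of partner B at B3LYP-D3(BJ)/def2-SVP in the gas phase, 13.2 kcal/mol, is larger than that of partner A, 1.8 kcal/mol. Beside that cost I set an electronic interaction energy of -20.6 kcal/mol between the two distorted partners at the transition state at B3LYP-D3(BJ)/def2-SVP in the gas phase.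

Now the bonds themselves. I begin in the silane, where the calculation has Si7-H7 at 1.49 Å at the reactant end of the path; next comes Si7-H7 at 1.56 Å at the transition state. I move to the new carbon-silicon contact, at C5-Si7 at 2.12 Å. The forecast of 2.55 Å for C5-Si7 is 0.43 Å longer than the calculated value. The new carbon-hydrogen contact comes next, at C5-H7 at 2.03 Å. The forecast of 1.55 Å for C5-H7 is 0.48 Å shorter than the calculated value. The product holds C5-Si7 at 1.92 Å at the product end of the path and C5-H7 at 1.11 Å.

Lengths alone leave me one question short, so I want bond orders too. The bond orders are of Wiberg's kind, in the IAO basis, at B3LYP-D3(BJ)/def2-SVP. At the saddle point I read a C5-Si7 bond order of 0.51 at the transition state, a C5-H7 bond order of 0.19 and an Si7-H7 bond order of 0.71.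

How far has each bond come? I take them one at a time. C5-Si7 has covered 54% of the way to its product bond order. C5-H7 has covered 20% of the way to its product bond order. Si7-H7 has covered 26% of the way to its product bond order. The forecast that H7 would lead with Si7 following behind does not hold: C5-Si7 has come further than C5-H7. I line up the three bonds on one scale. On average the three forming and breaking bonds stand at 33% of their change in bond order. The same three bonds give a synchronicity of 0.69 at the transition state. The blind forecast that the transition state would be early holds: the transition state is early.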